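`C=C[C:9]#[N+:4][O-:1].COC[C:5]#[CH:2]`

A vinyl group sits on C9 and a methoxymethyl group sits on C5 in `C=C[C:9]#[N+:4][O-:1].COC[C:5]#[CH:2]>>C=C[c:9]1[n:4][o:1][cH:2][c:5]1COC`. C2 carries a single hydrogen, and O1 is bonded to N4 alone. The molecule with the vinyl group is acrylonitrile oxide: C9 is triple-bonded to N4, N4 carries a positive charge, and O1 carries a negative charge. Its partner is methyl propargyl ether, whose triple bond runs between C5 and C2 at the open end of the molecule. The three-atom chain C9, N4, O1 offers a carbon end and an oxygen end to the two carbons of that triple bond. At the carbon end, C9 meets C5 and the new bond C9-C5 forms. At the oxygen end, O1 meets C2 and the new bond O1-C2 forms. C9-N4 drops from a triple to a double bond, and C5-C2 drops from a triple to a double bond in the same step. The two new bonds close a ring of five atoms, in which the drawn charges on N4 and O1 are gone, C2 now bears O1, and C5 now bears C9.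

The numbers of 47 reactions of our own computing, each, as drawn, a 1,3-dipolar cycloaddition of a nitrile oxide to an alkyne, stand together on a card (a summary in numbers, counted over reactions of one class) of this reaction's class; without exception they pair a nitrile oxide with a terminal alkyne; where a reaction has more than one path, the card counts the one that bonds the substituted carbon of the alkyne to the carbon end of the dipole. A barrier counts from the separated molecules; all energies are electronic, at ωB97M-V/def2-TZVP//B3LYP-D3(BJ)/def2-SVP in the gas phase. The barriers on the card centre on a median of 14.2 kcal/mol and, for eight of ten, stay between 10.7 kcal/mol and 16.7 kcal/mol. For a member left out, the estimate by the others' median lies 1.9 kcal/mol from its calculated barrier on the mean; it comes within two kcal/mol for 66% of the members. Made without this reaction, the estimate is 14.4 kcal/mol. This reaction's own calculation finds a barrier of 14.2 kcal/mol. This reaction's barrier falls inside the span of eight of ten of the card's barriers. The estimate stands 0.2 kcal/mol too high, which is smaller than the 1.9 kcal/mol that the card errs by on the mean. At the saddle point, C9-C5: between 2.20 Å and 2.29 Å in eight of ten of the card's reactions, 2.25 Å by the card's estimate, 2.25 Å in the calculation; O1-C2: between 2.26 Å and 2.39 Å in eight of ten of the card's reactions, 2.33 Å by the card's estimate, 2.27 Å in the calculation.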